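`O=C/[CH:9]=[CH:3]/C(F)(F)F.C[C:4](=[O:10])[O:1][OH:6]>>O=C[C@@H:9]1[C@@H:3](C(F)(F)F)[O:6]1.C[C:4]([OH:10])=[O:1]`

On the way to the transition state, does the charge of the peroxide oxygen bonded to the acetyl carbon change toward negative by the largest amount among the reacting atoms?

As drawn, an enal with a trifluoromethyl group on its alkene meets a peracid. C9-O6, C3-O6 and H6-O10 form, while O6-H6 and O6-O1 break, leaving an epoxide ring of three atoms and acetic acid.

To name the two molecules, partner A is `O=C/[CH:9]=[CH:3]/C(F)(F)F`, which bears C3 and C9, and partner B is `C[C:4](=[O:10])[O:1][OH:6]`, which bears O1, C4, H6, O6 and O10. In the calculation, each end of the path is one complex in which the molecules lie side by side.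

Reactant end of the path, transition state, product end: in that order, the named atoms' IAO charges, at B3LYP-D3(BJ)/def2-SVP, in e: C9 -0.15, -0.15, 0.03; C3 -0.16, -0.03, 0.03; O6 -0.33, -0.33, -0.37; H6 0.35, 0.35, 0.35; O1 -0.16, -0.29, -0.50; C4 0.52, 0.53, 0.54; O10 -0.44, -0.47, -0.47.

O1 is the peroxide oxygen bonded to the acetyl carbon C4, and the largest shift toward negative charge among the named atoms on the way to the transition state is O1's: 0.13 e.

C3 is the alkene carbon that bears the trifluoromethyl group, and on the way to the transition state C3 has become more positive by 0.13 e: the largest such shift among the named atoms.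

Counted over the whole enal, with its aldehyde group and its trifluoromethyl group, partner A as a whole bears a net charge of +0.16 e at the transition state: it has given up that much negative charge to the other partner.

Again reactant end, transition state, product end of the path: the Wiberg orders (IAO basis, at B3LYP-D3(BJ)/def2-SVP) of the bonds that change: C9-O6 0.00, 0.24, 0.90; C3-O6 0.00, 0.48, 0.93; H6-O10 0.08, 0.18, 0.75; O6-H6 0.77, 0.67, 0.10; O6-O1 0.98, 0.54, 0.00; O1-C4 1.09, 1.28, 1.72; C9-C3 1.85, 1.39, 0.96; C4-O10 1.74, 1.60, 1.15.

O6 is the hydroxyl oxygen of the peracid, joined in the drawing to H6 and to O1, and at the transition state C3-O6, which forms, has gone through 51% of its change in bond order, the most among the bonds that form or break, and O6-H6, which breaks, through 15%, the least.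

Added up over the changing bonds that end at one atom, the Wiberg orders at the reactant end of the path, at the transition state and at the product end come to: O1 (O6-O1 and O1-C4): 2.07, 1.82, 1.72, at the transition state neither lowest nor highest by as much as 0.10; C3 (C3-O6 and C9-C3): 1.85, 1.87, 1.89, the same within 0.10 at all three.

For the passage of O6 from the peracid to the alkene, the calculation gives a barrier of 31.0 kcal/mol in electronic energy above the separated molecules at ωB97M-V/def2-TZVP//B3LYP-D3(BJ)/def2-SVP in the gas phase.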